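`COC(=O)[N-:4]/[N+:2](C)=[N:5]/C.FC(F)(F)[C:7]#[CH:1]>>COC(=O)[N:4]1[N:2](C)[N:5](C)[CH:1]=[C:7]1C(F)(F)F`

`C/[N:5]=[N+:2](\C)[N-:4]C(=O)C(F)(F)F.FC(F)(F)[C:7]#[CH:1]>>C[N:5]1[N:2](C)[N:4](C(=O)C(F)(F)F)[C:7](C(F)(F)F)=[CH:1]1`

The pair shown is made of two reactions of a single class: from left to right as drawn, a 1,3-dipolar cycloaddition of an azimine to an alkyne each time.

One change separates the two: the group on N4 is methoxycarbonyl in the methoxycarbonyl member and trifluoroacetyl in the trifluoroacetyl member. Left-hand side, in each member: two separate molecules. One is the azimine, a chain of three nitrogens, N4, N2 and N5, with a methyl group on N2 and another on N5. N4 carries the formal negative charge, N2 the formal positive charge, and N5-N2 is drawn as a double bond. The other molecule is the alkyne, with a triple bond C1-C7, a hydrogen on C1 and a trifluoromethyl group on C7. Right-hand side, in each member: one neutral molecule, with a ring of five atoms, N4, N2, N5, C1 and C7. New on the right are two bonds, N5-C1 and N4-C7. N5-N2 drops to a single bond, and C1-C7 is drawn there as a double bond. No link between two atoms is gone; the two formal charges are. Now the changed group: on both sides it sits directly on N4, an atom whose bonds change. On the left, N4 is the charged end of the chain; on the right, N4 is a ring atom bonded to N2 and C7. The group's carbonyl carbon is the atom attached to N4, and the methoxy oxygen or the trifluoromethyl carbon stands on that carbonyl carbon, two bonds from N4.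

Neither the kind of energy nor the medium changes: each number is an electronic reaction energy in the gas phase; which member has the lower, that is the more negative, reaction energy is said only for differences above 1.0 kcal/mol; at neither level is a structure relaxed again: reactants and products stand as optimised at B3LYP-D3(BJ)/def2-SVP; right-hand side less left-hand side, taken between the separate, relaxed molecules of the two sides: that is either member's reaction energy.

At M06-2X/def2-TZVP, -64.0 kcal/mol is computed as the reaction energy of the methoxycarbonyl member, -61.0 kcal/mol as that of the trifluoroacetyl member; the difference comes to 3.0 kcal/mol, and the lower value belongs to the methoxycarbonyl member.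

Taken at ωB97M-V/def2-TZVP, the reaction energy is -66.4 kcal/mol in the methoxycarbonyl member's case and -63.7 kcal/mol in the trifluoroacetyl member's: a difference of 2.7 kcal/mol, and the methoxycarbonyl member lies lower.

On paper, the trifluoroacetyl member's reaction forwards and the methoxycarbonyl member's backwards add up to an exchange, whose energy is the trifluoroacetyl member's reaction energy less the methoxycarbonyl member's.

Between M06-2X/def2-TZVP and ωB97M-V/def2-TZVP the shifts in reaction energy are -2.4 kcal/mol for the methoxycarbonyl member, -2.7 kcal/mol for the trifluoroacetyl member; the difference was +3.0 kcal/mol and becomes +2.7 kcal/mol: a change of 0.3 kcal/mol.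

Within the class (570 counted pairs from 377 reactions), the median sizes are 2.8 kcal/mol for the shift of a reaction energy and 0.3 kcal/mol for the change of a difference; in eight pairs out of ten the change stays at 0.7 kcal/mol or less; a lower member is named at M06-2X/def2-TZVP in 473 pairs; at ωB97M-V/def2-TZVP that member stays lower in 444, gives way in none, and the call is too close in 29; this pair is part of that count.

In the case of one more pair from this class, the difference at ωB97M-V/def2-TZVP can be put equal to the one at M06-2X/def2-TZVP, a rule that is off by 0.7 kcal/mol or less eight times out of ten; in 444 of the 473 ranked pairs the lower member stays the same; for a single reaction energy the median shift is 2.8 kcal/mol, two times the difference's 0.3 kcal/mol or more; agreement between the two settings is counted; the accuracy of either level is a separate matter.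

For this pair the rule is off by 0.3 kcal/mol, a miss within the 0.7 kcal/mol that covers eight pairs in ten; and the methoxycarbonyl member keeps the lower reaction energy from M06-2X/def2-TZVP to ωB97M-V/def2-TZVP.

How often such an estimate holds was counted on some computed cases of the class; for further cases it may hold less often.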